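How high is the barrier when this nitrogen chain closes onto the alkyne, and how far does that number differ from one surrounding to another?

The groups on the reacting atoms can be read straight off the drawing: `CCC[N-:7]/[N+:5](C)=[N:1]/C.FC(F)(F)[C:8]#[CH:4]>>CCC[N:7]1[N:5](C)[N:1](C)[CH:4]=[C:8]1C(F)(F)F`. Take the nitrogen partner, `CCC[N-:7]/[N+:5](C)=[N:1]/C`. It is a chain of three nitrogens, N7, N5 and N1. N7 at one end carries a propyl group and the formal negative charge. N5 in the middle carries a methyl group and the formal positive charge. N1 at the other end carries a methyl group and is joined to N5 by a double bond, while N7 and N5 share a single bond. The other partner, `[CH:4]#[C:8]C(F)(F)F`, is an alkyne with its two carbons joined by a triple bond. C8 carries the trifluoromethyl group, and C4 carries the one hydrogen.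

Now read across the arrow to the product, `CCC[N:7]1[C:8](C(F)(F)F)=[CH:4][N:1](C)[N:5]1C`. N1 is bonded to C4 and N7 is bonded to C8, so both ends of the chain have closed onto the alkyne carbons. Two new bonds form, N1-C4 and N7-C8. The end with the methyl group is thus joined to the carbon with the hydrogen, and the end with the propyl group is joined to the carbon with the trifluoromethyl group. N1-N5 drops to a single bond, and C4-C8 drops from a triple to a double bond. The product as drawn holds a ring of five atoms and has no formal charge on N7 or N5.

At the transition state, the reacting atoms form a ring of five atoms, and the question is the height of that one saddle point.

No structure was relaxed in a solvent: each number there rests on single points at the gas-phase geometries and is set against the gas phase; energies are electronic, at B3LYP-D3(BJ)/def2-SVP, the barrier counted from the complex of the two partners; 0.5 kcal/mol or less counts as about the same.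

This saddle point lies on the path on which N1-C4 and N7-C8 form.

For this step the calculation gives a barrier of 13.5 kcal/mol in the gas phase.

With the conductor-like model, acetonitrile raises the barrier by 0.5 kcal/mol; toluene raises it by 0.3 kcal/mol: both count as about the same as in the gas phase.

With SMD, acetonitrile raises the barrier by 0.3 kcal/mol; toluene lowers it by 0.1 kcal/mol: both count as about the same as in the gas phase.

For each solvent the two continuum models, the conductor-like one and SMD, give barriers within 0.5 kcal/mol of each other.

Charges are IAO charges.

The labelled atoms are the three chain nitrogens N1, N5 and N7 and the two alkyne carbons C4 and C8: N1-C4 and N7-C8 form, N1-N5 drops to a single bond, C4-C8 drops from a triple to a double bond, and N7-N5 is drawn single on both sides.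

Signs aside, the labelled atoms bear 0.18 e less charge at the transition state than at the reactant end of the path.

Of every 100 steps computed alike whose labelled atoms bear over 0.10 e less charge, signs aside, at the transition state, acetonitrile in the conductor-like model lowers the barrier in 31, leaves it about the same in 35 and raises it in 34: this step is one of the 35 with about the same barrier; in SMD acetonitrile leaves this step's barrier about the same.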